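`C/[N:8]=[C:5](N)\[C:4](N)=[CH:9]\C`

Student: How high is the barrier for closing this ring, and how does the number move when the level of theory changes?

Tutor: Look at the ring of four atoms in which the bonds change at the saddle point: N8, C5, C4 and C9. In the reactant `C/[N:8]=[C:5](N)\[C:4](N)=[CH:9]\C` these four atoms lie in an open chain. N8 carries a methyl group and is drawn with a double bond to C5. C5 bears an amino group and is linked by a single bond to C4, which bears the second amino group. C4 in turn is drawn with a double bond to C9, the carbon with one hydrogen and a methyl group. The two ends of the chain are N8 and C9, and between them C9-N8 forms. That gives the product `C[N:8]1[C@@H:9](C)[C:4](N)=[C:5]1N`. The other three bonds change along with it. C5-N8 drops to a single bond. C4-C9 drops to a single bond. C5-C4 rises to a double bond.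

Now your question needs energies, and an energy always belongs to a level. Here is the convention for what comes next: the level is B3LYP-D3(BJ)/def2-SVP in the gas phase and the energies are given in electronic energy, unless something else is named; a barrier is counted from the minimum at the reactant end of the path. The saddle point and the minima on both sides of it were optimised at that level, and every other level is a single point on those geometries.

What does each level give for the climb? The calculation finds that with the saddle point and the minima on both sides kept as optimised at B3LYP-D3(BJ)/def2-SVP, the barrier in electronic energy above the minimum at the reactant end of the path in the gas phase comes to 56.5 kcal/mol at B3LYP-D3(BJ)/def2-SVP, 56.7 kcal/mol at B3LYP/def2-SVP, 59.4 kcal/mol at M06-2X/def2-TZVP and 57.6 kcal/mol at ωB97M-V/def2-TZVP.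

What does the dispersion term do within the geometry's own level? The calculation finds that at B3LYP-D3(BJ)/def2-SVP, in electronic energy, the D3(BJ) dispersion term moves the barrier, counted from the minimum at the reactant end of the path, by 0.2 kcal/mol, which counts as about the same.

Next come the two levels with the other basis set, one at a time. For the one, going from B3LYP-D3(BJ)/def2-SVP to M06-2X/def2-TZVP//B3LYP-D3(BJ)/def2-SVP, in electronic energy in the gas phase, raises the barrier, counted from the minimum at the reactant end of the path, by 3.0 kcal/mol. For the other, going from B3LYP-D3(BJ)/def2-SVP to ωB97M-V/def2-TZVP//B3LYP-D3(BJ)/def2-SVP, in electronic energy in the gas phase, raises the barrier, counted from the minimum at the reactant end of the path, by 1.1 kcal/mol.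

What about the energy of the ring itself against the open chain? The geometry's own level gives a 25.5 kcal/mol reaction energy in electronic energy between the minima at the two ends of the path at B3LYP-D3(BJ)/def2-SVP in the gas phase. With the dispersion term left out, the calculation gives a 25.2 kcal/mol reaction energy in electronic energy between the minima at the two ends of the path at B3LYP/def2-SVP//B3LYP-D3(BJ)/def2-SVP in the gas phase. Then comes a 23.8 kcal/mol reaction energy in electronic energy between the minima at the two ends of the path at M06-2X/def2-TZVP//B3LYP-D3(BJ)/def2-SVP in the gas phase. The remaining level gives a 22.9 kcal/mol reaction energy in electronic energy between the minima at the two ends of the path at ωB97M-V/def2-TZVP//B3LYP-D3(BJ)/def2-SVP in the gas phase.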